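`C1CC[CH:8]=[C:2]([CH:3]=[CH2:4])C1.c1ccc([CH:1]=[S:9])cc1`

In the ring of six reacting atoms C1, C4, C3, C2, C8 and S9, which bonds change in the step `C1CC[CH:8]=[C:2]([CH:3]=[CH2:4])C1.c1ccc([CH:1]=[S:9])cc1>>c1ccc([C@@H:1]2[CH2:4][CH:3]=[C:2]3CCCC[C@H:8]3[S:9]2)cc1`, and what does that step come to in energy?

The step drawn here, read from left to right, is a hetero-Diels-Alder reaction of a diene with a thiocarbonyl compound.

The diene `C1CC[CH:8]=[C:2]([CH:3]=[CH2:4])C1` is a cyclohexene with a vinyl group on C2: its ring double bond is C2-C8 and its vinyl double bond is C4-C3. The second molecule on the left, `c1ccc([CH:1]=[S:9])cc1`, is thiobenzaldehyde, whose carbon-sulfur double bond is C1-S9. The right side holds one molecule, `c1ccc([C@@H:1]2[CH2:4][CH:3]=[C:2]3CCCC[C@H:8]3[S:9]2)cc1`, a bicycle in which a new six-membered ring containing sulfur shares an edge with the carbocycle.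

Two bonds form. C4-C1 is a new carbon-carbon bond, and C8-S9 is a new carbon-sulfur bond. C1-S9 drops to a single bond, C4-C3 drops to a single bond, and C2-C8 drops to a single bond. C3-C2 rises to a double bond. The three double bonds of the left side are gone, and the one double bond outside the phenyl ring on the right side lies between the vinyl carbon C3 and the ring carbon C2.

Phenyl sits on C1, which also bears one hydrogen. C4 is a methylene end. C8 bears one hydrogen and belongs to the carbocycle. C2 bears no hydrogen. In the drawn product, C1 and C8 are stereocentres, each with a defined configuration. The transition state is exo, with phenyl as the reference group.

In this class two molecules become one; for both reaction energies the reactant side's energy is taken off the product side's: a difference between the separate, relaxed molecules of the two sides; the geometries, the harmonic frequencies and the energies all come from one level, B3LYP-D3(BJ)/def2-SVP in the gas phase.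

This step's reaction energy: -35.6 kcal/mol in electronic energy, -31.6 kcal/mol with zero-point energy; the correction is +4.0 kcal/mol.

Zero-point energy is what vibrations hold even at absolute zero, and the correction is its change from the reactant side to the product side; two molecules end as one, so free motion has turned into further vibrations, and the product side holds more zero-point energy.

Over 30,156 computed steps of every class in which two molecules become one (up to 28 non-hydrogen atoms), the median of the corrections is +4.5 kcal/mol and four in five fall between +3.4 kcal/mol and +5.6 kcal/mol; so the rule by the count of molecules reads, for a step of no known class: its electronic reaction energy plus 4.5 kcal/mol, with 1.1 kcal/mol as the margin. That margin comes from the classes counted, most of them cycloadditions, and holds less often outside them.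

+3.9 kcal/mol is the median correction of 160 counted steps of this one class; four in five of them lie from +3.1 kcal/mol to +4.7 kcal/mol; the step told here stands inside that range.

With the class known, add 3.9 kcal/mol to a further step's electronic reaction energy to get the one with zero-point energy, with a margin of 0.8 kcal/mol, and at least four in five of the counted corrections lie that near the median; the margins told here describe the correction's spread, not the reaction energy's accuracy.

For this step the count of molecules alone leads to -31.1 kcal/mol, the calculation to -31.6 kcal/mol: a gap of 0.5 kcal/mol, inside the count's margin of 1.1 kcal/mol.

By the class's median, -35.6 kcal/mol plus 3.9 kcal/mol, the estimate for this step is -31.7 kcal/mol: a gap of 0.1 kcal/mol to the computed -31.6 kcal/mol, inside the class's margin of 0.8 kcal/mol; the nearer estimate is the class's.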